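Which groups sit on the reacting atoms? Read them off the drawing: `C[S@:9](=O)[O:8][CH2:1][C:4]#[C:6]c1cccnc1>>C[S@:9](=O)(=[O:8])[C:6](c1cccnc1)=[C:4]=[CH2:1]`.

As drawn, from left to right, this step is a [2,3] rearrangement of a propargyl sulfinate to an allenyl sulfone.

On the left, S9 carries a methyl group and a doubly bonded oxygen, and its third partner is O8. O8 is bonded to the methylene carbon C1, and C1 is joined to C4. C4 and C6 share a triple bond. What stands on C6? A pyridine ring, with one ring carbon between its point of attachment and the ring nitrogen.

Which bonds change? The new bond C6-S9 forms, and C1-O8 breaks. O8-S9 rises to a double bond, C4-C1 rises to a double bond, and C6-C4, triple in the reactant, drops to a double bond. What do you get on the right? S9 bears two doubly bonded oxygens, and you have a sulfone. C6 carries S9 and the pyridine ring, C4 is the middle carbon of the allene, and C1 is its methylene end. At the saddle point the reacting atoms form a ring of five atoms.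

Barriers are told in electronic energy, at B3LYP-D3(BJ)/def2-SVP; a solvent model enters by single points alone, on the geometries optimised in the gas phase; barriers are heights above the reactant at its lowest located minimum. From the gas phase to a conductor-like polarizable continuum model of acetonitrile this step's barrier goes from 34.0 kcal/mol to 31.4 kcal/mol; the shift with the change of medium is -2.6 kcal/mol. In the class as counted, 79 steps, the barrier shifts by a median of -1.9 kcal/mol, in eight of ten steps by -3.1 kcal/mol to -1.3 kcal/mol; this step is one of the counted; it lies within that span. When a further step of the class is taken up, the class's rule gives that step's barrier in the conductor-like model of acetonitrile as the one in the gas phase less 1.9 kcal/mol; the margin on that is 1.2 kcal/mol, the span's greatest distance from the median; no error of a continuum model is in that margin, only the spread of the shift; with 1.2 kcal/mol of margin on 1.9 kcal/mol, eight cases of ten share the sign of the shift, while its size runs from -3.1 kcal/mol to -1.3 kcal/mol. On the present step 34.0 kcal/mol less 1.9 kcal/mol comes out at 32.1 kcal/mol; computed in the conductor-like model of acetonitrile, the barrier is 31.4 kcal/mol; the two lie 0.7 kcal/mol apart, inside the margin; the barrier in the gas phase, left as it is, lies 2.6 kcal/mol from the value computed in the conductor-like model of acetonitrile. A basis as small as def2-SVP describes oxidised sulfur poorly. On the same geometries the more reliable ωB97M-V/def2-TZVP gives this step a gas-phase barrier of 28.0 kcal/mol.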